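`Cc1ccc([SiH2:8][CH2:4][C:3]#[N:7])cc1`

What sits on the reacting atoms? Si8 carries two hydrogens and an aryl ring with a methyl group para to silicon. C4 is a methylene group joined to Si8 and to C3, and C3 is the carbon of a cyano group that ends in N7. The reaction as drawn is `Cc1ccc([SiH2:8][CH2:4][C:3]#[N:7])cc1>>Cc1ccc([SiH2:8][N:7]=[C:3]=[CH2:4])cc1`. As drawn, from left to right, this step is a 1,3 shift of silicon from carbon to nitrogen in alpha-silyl nitriles. The drawing demands two things of the bonds to silicon: Si8-N7 forms and Si8-C4 breaks. C4-C3 rises to a double bond, and C3-N7 is drawn triple on the left and double on the right.

What should such a shift cost? The forecaster pictured a cyclic arrangement with silicon bonded to C4 and N7 at once. It reasoned that the lone pair of N7 would point along the bond axis and that the C4-C3-N7 unit would have to bend while silicon still held C4. It thought that silicon would tolerate expanded coordination and that the aryl group would help. The barrier should then stay below that of an analogous all-carbon shift. What of the far end of the path? The forecaster expected the new silicon-nitrogen bond to be strong. It reasoned that the product would still lose the stabilisation of the triple bond, and that the product should lie above the reactant.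

Before any number, what exactly is being quoted? The setting, unless another is named: electronic energy, ωB97M-V/def2-TZVP//B3LYP-D3(BJ)/def2-SVP, the gas phase, with a barrier measured from the reactant at its lowest located minimum. The saddle point lies at a barrier of 51.4 kcal/mol at ωB97M-V/def2-TZVP//B3LYP-D3(BJ)/def2-SVP in the gas phase, in electronic energy, above the reactant at its lowest located minimum. The blind forecast of 38.0 kcal/mol for the barrier in electronic energy above the reactant at its lowest located minimum at ωB97M-V/def2-TZVP//B3LYP-D3(BJ)/def2-SVP in the gas phase was 13.4 kcal/mol too low.

Does that figure depend on the kind of energy? Zero-point energy comes next, with a barrier of 50.1 kcal/mol at ωB97M-V/def2-TZVP//B3LYP-D3(BJ)/def2-SVP in the gas phase, in electronic energy with zero-point energy, above the reactant at its lowest located minimum. The enthalpy of activation is the heat content of the saddle point minus that of the reactant, with vibrational and thermal terms included and entropy left aside. The calculation gives a barrier of 49.8 kcal/mol at ωB97M-V/def2-TZVP//B3LYP-D3(BJ)/def2-SVP in the gas phase, in enthalpy, above the reactant at its lowest located minimum. Free energy brings a barrier of 51.4 kcal/mol at ωB97M-V/def2-TZVP//B3LYP-D3(BJ)/def2-SVP in the gas phase, in free energy (harmonic, 1 atm), above the reactant at its lowest located minimum. With the low modes treated differently, the figure is a barrier of 50.9 kcal/mol at ωB97M-V/def2-TZVP//B3LYP-D3(BJ)/def2-SVP in the gas phase, in free energy (low modes after Grimme, 1 atm), above the reactant at its lowest located minimum. The standard state remains to be checked, and there the saddle point shows a barrier of 50.9 kcal/mol at ωB97M-V/def2-TZVP//B3LYP-D3(BJ)/def2-SVP in the gas phase, in free energy (low modes after Grimme, 1 M), above the reactant at its lowest located minimum.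

And the functional and basis set? On the geometries optimised at B3LYP-D3(BJ)/def2-SVP, the saddle point's and those of the minima on both sides, the barrier in electronic energy above the reactant at its lowest located minimum in the gas phase comes to 54.4 kcal/mol at B3LYP-D3(BJ)/def2-SVP, 53.7 kcal/mol at B3LYP/6-31G(d), 52.5 kcal/mol at M06-2X/6-31G(d), 56.7 kcal/mol at ωB97X-D/def2-SVP and 51.4 kcal/mol at ωB97M-V/def2-TZVP.

What does a surrounding continuum do? The barrier, counted from the reactant at its lowest located minimum, rises by 2.0 kcal/mol on the way from the gas phase into a conductor-like polarizable continuum model of acetonitrile, at B3LYP-D3(BJ)/def2-SVP, in electronic energy.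

Where does the step lead? The path ends at a 9.5 kcal/mol reaction energy at ωB97M-V/def2-TZVP//B3LYP-D3(BJ)/def2-SVP in the gas phase, in electronic energy, between the minima at the two ends of the path. A second figure is a 10.5 kcal/mol reaction energy at ωB97M-V/def2-TZVP//B3LYP-D3(BJ)/def2-SVP in the gas phase, in electronic energy, between the reactant and the product, each at its lowest located minimum. The blind forecast of 6.0 kcal/mol for the reaction energy in electronic energy between the reactant and the product, each at its lowest located minimum at ωB97M-V/def2-TZVP//B3LYP-D3(BJ)/def2-SVP in the gas phase was 4.5 kcal/mol too low.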